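I look first at the groups next to the metal. `[Pd:3]([C@H:5]([CH2:1]c1c(c(Cl)ccc1)C(=O)NCCSCc1c(c(O)ccc1)O)C(OC)=O)(<-[C:4]1N(C(=C(C)N1C)C)C)[Br:2]>>[PdH:3]<-1(<-[C:4]2N(C(=C(N2C)C)C)C)([Br:2])<-[CH:5](=[CH:1]1c1c(c(ccc1)Cl)C(=O)NCCSCc1cccc(c1O)O)C(OC)=O` In the starting complex Pd3 holds a tetramethyl imidazolylidene carbene and bromide. The third neighbour is C5. It carries a methyl ester and a bond to C1. C1 carries an aryl ring with a chlorine and an amide arm. That arm runs through a sulfur to a second ring with hydroxyl groups. What happens here? The step is the loss of a beta hydrogen from a palladium alkyl to the metal. I trace the atoms. In the drawing Pd3-H1 forms while C1-H1 breaks; C1 joins Pd3 as part of the bound alkene. The source of both energies and geometries is a neural network potential, OrbMol v2. The drawing omits it, but at the start H1 and C1 are already held by Pd3, an agostic contact. At the start C5 stands across Pd3 from C4, at the end the former H1 from Br2; rearranged forms were not examined. The bound alkene ends with its two groups on opposite sides of the double bond.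

The forecaster had a note on the starting form, the drawing and the kind of step, and no number. It reasoned that the start was already an agostic complex with the hydrogen parked in the site opposite bromide, so most of the price of opening a site had been paid and only a short slide of H1 from C1 to Pd3 remained, with no ligand lost. It thought the strongly donating carbene opposite C5 weakened the metal-alkyl bond and helped C5 shift towards a side-on hold, while the weakly donating bromide left its opposite site good for a strong hydride bond and kept the metal hungry enough to pull on the hydrogen. It judged that the ester on C5 pushed the barrier up a little by strengthening the metal-carbon bond and making a poorer alkene donor, whereas the aryl ring on C1 pulled it down by supporting positive charge and extending the new double bond. It took the ortho amide and meta chlorine, with their crowding and inductive withdrawal, to bring these effects to rough cancellation and leave a small barrier. It placed the saddle point on the hydride-olefin side, as the agostic bond was already stretched, with the metal-hydrogen bond almost formed and the carbon-hydrogen bond largely broken.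

Now I turn to the calculation. I follow H1 first. C1-H1 is 1.20 Å in the starting form and 1.66 Å at the top of the barrier. For C1-H1 at the saddle point the forecast came to 1.50 Å, 0.16 Å too short. At the top of the barrier Pd3-H1 is 1.56 Å, in the final form 1.54 Å. On Pd3-H1 in the transition structure the forecaster named 1.61 Å, which is 0.05 Å too long. Then I check the frame around it. In the starting form Pd3-C1 is 2.27 Å, at the top of the barrier 2.21 Å. In the starting form Pd3-C5 is 2.04 Å, at the top of the barrier 2.12 Å, in the final form 2.22 Å. C5-C1 goes from 1.48 Å in the starting form to 1.41 Å at the top of the barrier and to 1.37 Å in the final form. Pd3-Br2 passes from 2.44 Å in the starting form to 2.49 Å at the top of the barrier and to 2.54 Å in the final form. Pd3-C4 runs from 2.07 Å through 2.03 Å at the top of the barrier to 1.99 Å. OrbMol v2 was fitted to ωB97M-V/def2-TZVPD, and a small network taught at that level on like steps corrected the electronic energies. The energies come next. The zero is the starting minimum, in gas-phase electronic energy. The step costs a 3.0 kcal/mol barrier. The barrier rests on one starting conformer. For the barrier the guess stood at 5.5 kcal/mol, 2.5 kcal/mol too high. End minus start is -0.1 kcal/mol, too little to call one the lower. The electronic energies include no zero-point energy, while a hydrogen moves in this step. The remaining steps of the cycle were left out.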